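The bonds at stake stand in the drawn step `COC(=O)C[n:1]1[n:7][n:5][c:9](C)[n:4]1>>COC(=O)C[N-:1][N+:4]#[C:9]C.[N:7]#[N:5]`: C9-N5 breaks, N1-N7 breaks, and no new bond has to be made between atoms that were apart. N1, N7, N5, C9 and N4 make up the five-membered ring of the reactant, and the two breaks open that ring at two places. C9-N4 is drawn as a triple bond in one product, N7-N5 as the triple bond of the other. N1 keeps its methylene group with the ester on it, and C9 keeps its methyl group; in the drawn product N1 bears the formal negative charge and N4 the formal positive charge. The step drawn here, read from left to right, is a loss of dinitrogen from a 2,5-disubstituted tetrazole to a nitrile imine.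

The saddle point and the minima on both sides were optimised at B3LYP-D3(BJ)/def2-SVP, in the gas phase. Each further level is a single point on those structures. How high does the saddle point stand above the tetrazole? And how far does that figure differ from level to level?

Barriers are counted from the reactant at its lowest located minimum; unless something else is named they are given in electronic energy, in the gas phase, at B3LYP-D3(BJ)/def2-SVP. The optimisation level itself gives a barrier of 41.8 kcal/mol in electronic energy above the reactant at its lowest located minimum at B3LYP-D3(BJ)/def2-SVP in the gas phase. A change of basis set comes next. That single point gives a barrier of 40.4 kcal/mol in electronic energy above the reactant at its lowest located minimum at B3LYP-D3(BJ)/6-31G(d)//B3LYP-D3(BJ)/def2-SVP in the gas phase. Two further levels bear one name and differ in basis set. The first of them arrives at a barrier of 46.5 kcal/mol in electronic energy above the reactant at its lowest located minimum at M06-2X/6-311+G(d,p)//B3LYP-D3(BJ)/def2-SVP in the gas phase. The second arrives at a barrier of 46.8 kcal/mol in electronic energy above the reactant at its lowest located minimum at M06-2X/def2-TZVP//B3LYP-D3(BJ)/def2-SVP in the gas phase. The remaining level carries a name of its own, and the calculation there comes to a barrier of 48.8 kcal/mol in electronic energy above the reactant at its lowest located minimum at ωB97X-D/6-311+G(d,p)//B3LYP-D3(BJ)/def2-SVP in the gas phase.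

What separates the two sides of the step, the tetrazole on one and the two products on the other? The optimisation level places a 24.1 kcal/mol reaction energy in electronic energy between the separate, relaxed molecules of the two sides at B3LYP-D3(BJ)/def2-SVP in the gas phase between them. The neighbouring basis set brings a 25.0 kcal/mol reaction energy in electronic energy between the separate, relaxed molecules of the two sides at B3LYP-D3(BJ)/6-31G(d)//B3LYP-D3(BJ)/def2-SVP in the gas phase. The pair of levels that share a name brings a 22.2 kcal/mol reaction energy in electronic energy between the separate, relaxed molecules of the two sides at M06-2X/6-311+G(d,p)//B3LYP-D3(BJ)/def2-SVP in the gas phase. Its second member brings a 20.5 kcal/mol reaction energy in electronic energy between the separate, relaxed molecules of the two sides at M06-2X/def2-TZVP//B3LYP-D3(BJ)/def2-SVP in the gas phase. The remaining level brings a 26.1 kcal/mol reaction energy in electronic energy between the separate, relaxed molecules of the two sides at ωB97X-D/6-311+G(d,p)//B3LYP-D3(BJ)/def2-SVP in the gas phase.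

How far does each single point lie from the barrier of the optimisation level? The levels are taken in the same order. Beginning with the neighbouring basis set, in electronic energy in the gas phase, the change from B3LYP-D3(BJ)/def2-SVP to B3LYP-D3(BJ)/6-31G(d)//B3LYP-D3(BJ)/def2-SVP lowers the barrier, counted from the reactant at its lowest located minimum, by 1.3 kcal/mol. For the first of the pair that share a name, in electronic energy in the gas phase, the change from B3LYP-D3(BJ)/def2-SVP to M06-2X/6-311+G(d,p)//B3LYP-D3(BJ)/def2-SVP raises the barrier, counted from the reactant at its lowest located minimum, by 4.8 kcal/mol. For its second member, in electronic energy in the gas phase, the change from B3LYP-D3(BJ)/def2-SVP to M06-2X/def2-TZVP//B3LYP-D3(BJ)/def2-SVP raises the barrier, counted from the reactant at its lowest located minimum, by 5.0 kcal/mol. For the remaining level, in electronic energy in the gas phase, the change from B3LYP-D3(BJ)/def2-SVP to ωB97X-D/6-311+G(d,p)//B3LYP-D3(BJ)/def2-SVP raises the barrier, counted from the reactant at its lowest located minimum, by 7.1 kcal/mol.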